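One look at `c12c(cccc2)n([c:4](c1-c1[nH]c2c(c1N=O)cccc2)[O-:3])C.[CH3:5][Br:2]>>c1cc2c(c(-c3c(c4ccccc4[nH]3)N=O)[c:4](n2C)[O:3][CH3:5])cc1.[Br-:2]` raises a first thought: how willing is O3 to attack C5 and push out bromide? The drawing shows a substitution of halide by an aryloxide. What must be known before any estimate can be made? The forecaster judged O3 a much weaker nucleophile than a localized alkoxide. The forecaster reasoned that its charge spread through C4 into the neighbouring ring, and that it could reach the nitroso group through the attached indole. Methylation would have to localize that charge again and give up much of the stabilization. The forecaster expected a reaction that released energy, though only moderately. The forecaster concluded that the barrier should resemble that of a stabilized phenoxide or stand slightly above it. The forecaster pictured C5-Br2 clearly stretched at the transition state. O3-C5 should be long there, set against its length in the product ether.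

Two separate things are claimed here, a height and a shape, and each needs its own number. Both geometries and energies come from a neural network potential named OrbMol v2. The zero is the partners' complex, in gas-phase electronic energy, if nothing else is said. How high, then, is the step? The calculation arrives at a barrier that comes to 27.2 kcal/mol. The blind forecast of 14.0 kcal/mol for the barrier ended up 13.2 kcal/mol too low. The path was traced from one initial conformer.

What does the saddle point look like? How straight is the exchange at C5? The computed structure shows O3-C5-Br2 at 177° at the saddle. GFN2-xTB yielded charges and Wiberg bond orders. How much bonding do the two partners of C5 share there? The transition state carries O3-C5 with a bond order of 0.46 in the transition structure and C5-Br2 with a bond order of 0.42. What of the bond from O3 into the ring? The saddle point has C4-O3 with a bond order of 1.27. Where has the charge gone? The substrate has given up charge at the transition state, and the bromomethane has taken up charge at the transition state.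

Which distances stand behind those bond orders? The bond that breaks needs two pictures side by side. The reactant has C5-Br2 measuring 1.95 Å at the start of the path, and the transition state has C5-Br2 of length 2.54 Å at the saddle point. The forecast of 2.36 Å for C5-Br2 came out 0.18 Å too short. The bond that forms needs the same two-sided check. The product has O3-C5 at 1.45 Å at the product end, and the saddle point has O3-C5 of length 1.86 Å at the transition state. The forecast of 2.00 Å for O3-C5 proved 0.14 Å too long. The potential was fitted to ωB97M-V with def2-TZVPD.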